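The bonds at stake in `N#CC[N:6]=[N+:7]=[N-:5].COC(=O)[C:2]#[C:8]C(F)(F)F>>COC(=O)[c:2]1[n:6](CC#N)[n:7][n:5][c:8]1C(F)(F)F` are N6-C2, N5-C8, N7-N5 and C2-C8. As drawn, from left to right, this step is a 1,3-dipolar cycloaddition of an azide to an alkyne. The azide `N#CC[N:6]=[N+:7]=[N-:5]` is a chain of three nitrogen atoms, N6, N7 and N5, drawn with double bonds along the chain, a formal positive charge on the middle atom N7 and a formal negative charge on the terminal atom N5. N7-N5 is thus the double bond at the negatively charged end of the chain. At the other end, N6 carries a methylene group, and this methylene group carries a cyano group. The alkyne `COC(=O)[C:2]#[C:8]C(F)(F)F` has C2-C8 as its triple bond. C2 bears a methyl ester group, attached through the carbonyl carbon, and C8 bears a trifluoromethyl group; neither alkyne carbon bears a hydrogen atom. The two ends of the azide chain differ, and the two ends of the alkyne differ as well. The reaction as drawn pairs N6 with C2 and N5 with C8. Two bonds form, N6-C2 and N5-C8, each joining one end of the chain to one alkyne carbon. No bond breaks. The cyano group, the ester group and the trifluoromethyl group keep all their drawn bonds. What is new in the product `COC(=O)[c:2]1[c:8](C(F)(F)F)[n:5][n:7][n:6]1CC#N` is a five-membered ring of three nitrogen atoms and two carbon atoms, with C2-C8 and N7-N5 as two of its ring bonds and no formal charges left. Within this ring, N6 bears the cyanomethyl substituent, C2 the ester group and C8 the trifluoromethyl group. In this class two molecules meet at the saddle point; level, geometries and harmonic frequencies: B3LYP-D3(BJ)/def2-SVP; ideal gases, 298.15 K, 1 atm each; barriers count from the separated molecules. The Gibbs free energy of activation is the electronic barrier plus the changes in zero-point energy and thermal enthalpy, plus the entropy term, which is minus the temperature times the change in entropy. This reaction's barrier: 8.0 kcal/mol in electronic energy, 23.8 kcal/mol in free energy; the correction is +15.8 kcal/mol. The entropy term alone comes to +15.5 kcal/mol: at the saddle point two molecules move as one unit, and free motion has turned into vibration. 132 reactions of the class are counted: their median correction is +12.4 kcal/mol, and four of five run from +11.5 kcal/mol to +14.1 kcal/mol; here it lies over that range. Among these reactions a correction of +12.4 kcal/mol brought the electronic barrier to the one in free energy, within a margin of 1.7 kcal/mol, in at least four cases in five. 8.0 kcal/mol plus 12.4 kcal/mol makes 20.4 kcal/mol; computed: 23.8 kcal/mol; the gap, 3.4 kcal/mol, lies outside the margin.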